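Student: How high is the barrier for moving this silyl group around the ring, and how far does the number differ from one level of theory to another?

Tutor: Look at the bonds in `CCC(=O)[C:3]1=[CH:9][CH:8]=[CH:2][C@@H:5]1[SiH3:4]>>CCC(=O)[C:3]1=[CH:5][C@@H:2]([SiH3:4])[CH:8]=[CH:9]1`. Si4-C5 breaks and Si4-C2 forms, and the silyl group passes between two neighbouring ring carbons, C5 and C2, which are joined by a single bond on both sides of the arrow. Four further ring bonds change their order. C5-C3 rises to a double bond and C8-C9 rises to a double bond, while C2-C8 drops to a single bond and C9-C3 drops to a single bond. The ring has five members on both sides of the arrow, and the propanoyl group stays on C3.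

The step drawn here, read from left to right, is a [1,5]-sigmatropic shift of a silyl group around a cyclopentadiene ring.

That leaves three questions for you. How much energy does the passage of the silyl group from C5 to C2 cost? What separates the two sides of the arrow? And how far do those two numbers shift from level to level?

The saddle point and the minima on both sides were optimised at B3LYP-D3(BJ)/def2-SVP, and every other level here is a single point on those geometries. The level is B3LYP-D3(BJ)/def2-SVP in the gas phase and the energies are given in electronic energy, unless something else is named; a barrier is counted from the reactant at its lowest located minimum.

For the passage of the silyl group, the calculation finds a barrier of 16.3 kcal/mol in electronic energy above the reactant at its lowest located minimum at B3LYP-D3(BJ)/def2-SVP in the gas phase. Between the two sides of the arrow stands a reaction energy of 3.6 kcal/mol in electronic energy between the separate, relaxed molecules of the two sides at B3LYP-D3(BJ)/def2-SVP in the gas phase.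

Now go through the other names, beginning with the one that differs by the dispersion term alone. Its single point comes to a barrier of 16.5 kcal/mol in electronic energy above the reactant at its lowest located minimum at B3LYP/def2-SVP//B3LYP-D3(BJ)/def2-SVP in the gas phase. For the two sides, this single point yields a reaction energy of 2.7 kcal/mol in electronic energy between the separate, relaxed molecules of the two sides at B3LYP/def2-SVP//B3LYP-D3(BJ)/def2-SVP in the gas phase. At B3LYP-D3(BJ)/def2-SVP, in electronic energy, the D3(BJ) dispersion term moves the barrier, counted from the reactant at its lowest located minimum, by 0.2 kcal/mol, which counts as about the same.

Two names remain, and each changes both the method and the basis set. The first of them places the saddle point at a barrier of 13.6 kcal/mol in electronic energy above the reactant at its lowest located minimum at M06-2X/6-311+G(d,p)//B3LYP-D3(BJ)/def2-SVP in the gas phase. The two sides of the arrow are separated by a reaction energy of 3.0 kcal/mol in electronic energy between the separate, relaxed molecules of the two sides at M06-2X/6-311+G(d,p)//B3LYP-D3(BJ)/def2-SVP in the gas phase. Going from B3LYP-D3(BJ)/def2-SVP to M06-2X/6-311+G(d,p)//B3LYP-D3(BJ)/def2-SVP, in electronic energy in the gas phase, lowers the barrier, counted from the reactant at its lowest located minimum, by 2.7 kcal/mol.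

For the last name, the calculation arrives at a barrier of 14.4 kcal/mol in electronic energy above the reactant at its lowest located minimum at ωB97X-D/def2-TZVP//B3LYP-D3(BJ)/def2-SVP in the gas phase. For the two sides, the result is a reaction energy of 2.5 kcal/mol in electronic energy between the separate, relaxed molecules of the two sides at ωB97X-D/def2-TZVP//B3LYP-D3(BJ)/def2-SVP in the gas phase. Going from B3LYP-D3(BJ)/def2-SVP to ωB97X-D/def2-TZVP//B3LYP-D3(BJ)/def2-SVP, in electronic energy in the gas phase, lowers the barrier, counted from the reactant at its lowest located minimum, by 1.9 kcal/mol.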